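Look first at what is drawn for the methoxy case: `CO[c:3]1o[cH:5][cH:1][cH:2]1.COC(=O)OC[CH:9]=[O:8]>>COC(=O)OC[C@H:9]1[C@@:3]2(OC)O[C@H:5]([CH:1]=[CH:2]2)[O:8]1`. In the furan `CO[c:3]1[cH:2][cH:1][cH:5]o1` the methoxy group stands on C3, one of the two ring carbons next to the ring oxygen. The other such carbon, C5, carries a hydrogen. C2 and C1 lie between them and carry hydrogens too. The second reactant, `COC(=O)OC[CH:9]=[O:8]`, is an aldehyde: C9 bears a hydrogen and a methylene carrying the methyl carbonate, and O8 is the carbonyl oxygen.

Two bonds form, C3-C9 and C5-O8, and the reacting atoms make a ring of six atoms at the transition state. C9-O8 drops to a single bond, C3-C2 drops to a single bond, C1-C5 drops to a single bond, and C2-C1 rises to a double bond. The product `COC(=O)OC[C@@H:9]1[O:8][C@H:5]2[CH:1]=[CH:2][C@:3]1(OC)O2` is bicyclic, with the methoxy group still on C3.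

All six members share these changes. The one difference is the group on C3, and it sits directly on a reacting carbon. In `CS[c:3]1[cH:2][cH:1][cH:5]o1` the group is methylthio, with sulfur on C3 where the first member has oxygen. In `CC(=O)N[c:3]1[cH:2][cH:1][cH:5]o1` it is acetamido, with nitrogen on C3, and that nitrogen also carries a hydrogen and an acetyl group. Both `Cl[c:3]1[cH:2][cH:1][cH:5]o1` and `Br[c:3]1[cH:2][cH:1][cH:5]o1` have a halogen directly on C3, chloro and bromo. The last structure, `CC[c:3]1[cH:2][cH:1][cH:5]o1`, has ethyl, with carbon on C3. Sorted by the atom on C3, three members carry oxygen, sulfur or nitrogen, two carry a halogen, and one carries carbon.

How high is the climb for each, and what moves from member to member along with it?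

Now the energies: unless something else is named, barriers are counted from the separated molecules and given in electronic energy, in the gas phase, at ωB97M-V/def2-TZVP//B3LYP-D3(BJ)/def2-SVP. The members are compared by their exo transition states, and the endo ones are left out. Start with the groups joined through oxygen and sulfur: the barrier in electronic energy above the separated molecules at ωB97M-V/def2-TZVP//B3LYP-D3(BJ)/def2-SVP in the gas phase for the methoxy member, 24.2 kcal/mol, and that for the methylthio member, 24.6 kcal/mol, are about the same. Next the acetamido group: the lowest barrier in electronic energy above the separated molecules at ωB97M-V/def2-TZVP//B3LYP-D3(BJ)/def2-SVP in the gas phase in the series is 20.1 kcal/mol, for the acetamido member. For the two halogens, the barrier in electronic energy above the separated molecules at ωB97M-V/def2-TZVP//B3LYP-D3(BJ)/def2-SVP in the gas phase for the chloro member, 24.1 kcal/mol, and that for the bromo member, 24.4 kcal/mol, are about the same. That leaves the ethyl group, with a 23.1 kcal/mol barrier in electronic energy above the separated molecules at ωB97M-V/def2-TZVP//B3LYP-D3(BJ)/def2-SVP in the gas phase for the ethyl member. Across the six, the calculation spans a range of 4.5 kcal/mol between the lowest and the highest value of the barrier in electronic energy above the separated molecules at ωB97M-V/def2-TZVP//B3LYP-D3(BJ)/def2-SVP in the gas phase in the series.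

Does the energy of the whole reaction shift from group to group along with the barrier? In rising order of the reaction energy in electronic energy between the separate, relaxed molecules of the two sides at ωB97M-V/def2-TZVP//B3LYP-D3(BJ)/def2-SVP in the gas phase: the acetamido member, -4.7 kcal/mol; the methoxy member, -3.2 kcal/mol; the methylthio member, -2.0 kcal/mol, and the chloro member, -1.8 kcal/mol, and the bromo member, -1.7 kcal/mol, and the ethyl member, -1.5 kcal/mol, about the same.

How far have the new bonds come at the saddle point? The bond orders are of Wiberg's kind, in the IAO basis and the charges are IAO charges, at B3LYP-D3(BJ)/def2-SVP. The transition state is central in all six members, and at the transition state of the acetamido member, C5-O8 is less advanced than C3-C9.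

Turn now to the C5-O8 distance in each member. The optimised structures show C5-O8 measuring 1.95 Å at the transition state of the methoxy member, C5-O8 measuring 1.93 Å at the transition state of the methylthio member and C5-O8 measuring 2.03 Å at the transition state of the acetamido member. The remaining three members give C5-O8 measuring 1.98 Å at the transition state of the chloro member, C5-O8 measuring 1.97 Å at the transition state of the bromo member and C5-O8 measuring 1.99 Å at the transition state of the ethyl member. Does that distance go along with the barrier? Among the six members, in every pair that differs in both, the lower barrier in electronic energy above the separated molecules at ωB97M-V/def2-TZVP//B3LYP-D3(BJ)/def2-SVP in the gas phase goes with the longer C5-O8 distance at the transition state; in one further pair the barrier differs though that distance does not.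

Now the charge on C3, the atom that carries the varied group. The calculation finds C3 with a charge of 0.35 e at the transition state of the methoxy member, C3 with a charge of 0.05 e at the transition state of the methylthio member and C3 with a charge of 0.24 e at the transition state of the acetamido member. For the remaining three there is C3 with a charge of 0.13 e at the transition state of the chloro member, C3 with a charge of 0.07 e at the transition state of the bromo member and C3 with a charge of 0.17 e at the transition state of the ethyl member. Does this charge go along with the barrier? Among the six members, in six of the eight pairs that differ in both, the lower barrier in electronic energy above the separated molecules at ωB97M-V/def2-TZVP//B3LYP-D3(BJ)/def2-SVP in the gas phase goes with the more positive charge on C3 at the transition state, in the other two with the less positive.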